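Which bonds, by their atom labels, have to be made and broken in `C=[C-:2][N@H+:4](C(C)(C)N)[CH:9]=C>>C=[C:2]([CH:9]=C)[NH:4]C(C)(C)N`? A carbon-carbon bond forms and a carbon-nitrogen bond breaks: this pattern the step shares with the other members of its class, steps that start from one molecule, all from a public data set, all recomputed at one level. The class takes in which changing bonds share an atom and leaves out all else in a structure; in size the members go up to 10 non-hydrogen atoms.

Which labelled atoms do these changes involve? C2-C9 forms and N4-C9 breaks in the same step, and C9 is the atom that the two bonds share. The reactant is a single open-chain molecule, neutral overall, with opposite formal charges on two bonded atoms.

What sits at N4? This nitrogen carries the positive formal charge and has four neighbours: a hydrogen, C2, C9 and a saturated carbon that bears two methyl groups and an amino group.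

What sits at C2? This carbon carries the negative formal charge and bears no hydrogen. It has a single bond to N4 and a double bond to a terminal methylene carbon.

What sits at C9? This carbon bears one hydrogen, a single bond to N4 and a double bond to a second terminal methylene carbon. The pair forms a vinyl group on the nitrogen.

What is new in the product? The new bond C2-C9 joins the two carbon-carbon double bonds into a diene, and C2 and C9 are its two inner carbons. Both formal charges are gone, and N4 is a neutral amine nitrogen bearing its hydrogen, C2 and the saturated carbon.

B3LYP-D3(BJ)/def2-SVP for energies, geometries and harmonic frequencies alike, an ideal gas at 298.15 K and 1 atm; in this class one molecule passes through the saddle point, and barriers count from the minimum at the reactant end of the path. To the electronic barrier are added the changes in zero-point energy and thermal enthalpy and the entropy term, which is minus the temperature times the change in entropy. A correction of -0.7 kcal/mol leads from this step's barrier of 26.4 kcal/mol in electronic energy to 25.7 kcal/mol in free energy. Among 135 steps of this class the correction runs from -3.1 kcal/mol to -0.2 kcal/mol in four cases of five, with -1.6 kcal/mol as its median; the step told here lies inside that range. With only the electronic barrier of a further step in hand: take off 1.6 kcal/mol, keep 1.5 kcal/mol as margin; at least four of five counted steps lay inside. What the median correction gives here, 24.8 kcal/mol, misses the computed 25.7 kcal/mol by 0.9 kcal/mol: inside the margin.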